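`C=[C:1]1[O:5][C:3](=O)[C@@:6]1(C)c1ccccn1`

What becomes of C6-C3 and O5-C1 in this reaction: `C=[C:1]1[O:5][C:3](=O)[C@@:6]1(C)c1ccccn1>>C=[C:1]=[C:6](C)c1ccccn1.O=[C:3]=[O:5]`?

As drawn, from left to right, this step is a loss of carbon dioxide from a 4-alkylidene beta-lactone to an allene.

C6-C3 breaks and O5-C1 breaks. The product side shows no bond between a pair of atoms that are unbonded in the reactant.

What is the molecule on the left? The reactant `C=[C:1]1[O:5][C:3](=O)[C@@:6]1(C)c1ccccn1` holds a four-membered ring. Its ring atoms, read round from the alkene carbon, are C1, O5, C3 and C6. C1 carries a methylene group through a double bond outside the ring, and C3 carries a carbonyl oxygen. C6 is a stereocentre: it carries a methyl group and a pyridine ring, joined through the ring carbon next to the nitrogen.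

What stands on the right? There are two molecules, the allene `C=[C:1]=[C:6](C)c1ccccn1` and carbon dioxide `O=[C:3]=[O:5]`.

What has each of the reacting atoms become? In the allene, C1 is the middle carbon, with a double bond to the methylene carbon and one to C6. C6-C1 rises to a double bond. In carbon dioxide, C3 has two double bonds, one to the carbonyl oxygen of the reactant and one to O5. C3-O5 rises to a double bond.

Electronic energies in the gas phase are used throughout; reaction energies are differences between the separate, relaxed molecules of the two sides; one set of geometries, optimised at B3LYP-D3(BJ)/def2-SVP, serves both levels.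

From M06-2X/def2-TZVP to ωB97M-V/def2-TZVP this step's reaction energy goes from -3.5 kcal/mol to -0.6 kcal/mol; that is a shift of +2.9 kcal/mol.

Within the class, over 60 counted steps, the median shift is +1.5 kcal/mol, with eight of ten between +1.3 kcal/mol and +2.1 kcal/mol; this step, one of those counted, lies over that span.

On a further step of the class, the estimate of the reaction energy at ωB97M-V/def2-TZVP is the value at M06-2X/def2-TZVP plus 1.5 kcal/mol, with a margin of 0.6 kcal/mol, as far as that span reaches from the median; it is the shift's spread that the margin measures: how near either level comes to the true value is another matter.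

On this step: -3.5 kcal/mol plus 1.5 kcal/mol gives -2.0 kcal/mol; the calculation at ωB97M-V/def2-TZVP has -0.6 kcal/mol; the difference, 1.4 kcal/mol, is outside the margin.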